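The question is how high the barrier of this step stands, and what that figure means when several kinds of energy can be quoted for one saddle point.

As drawn in `c1coc([C:3](COC/[CH:8]=[CH:6]/[CH:5]=[CH2:9])=[CH2:7])n1>>c1coc([C@@:3]23COC[C@H:8]2[CH:6]=[CH:5][CH2:9][CH2:7]3)n1`, C3 carries an oxazole ring, the methylene end C7 through a double bond, and one methylene of an ether tether. The other methylene of that tether stands on C8, which opens the diene C8, C6, C5, C9, and C9 is the methylene end of that diene. The new bonds are C9-C7 and C8-C3. C5-C6 rises to a double bond, while C9-C5, C6-C8 and C7-C3 drop to single bonds. The product holds a five-membered ring with the ether oxygen, fused to a six-membered carbocycle. As drawn, from left to right, this step is an intramolecular Diels-Alder reaction. The transition state of this step is the trans one.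

The forecaster reasoned that the short tether would pull the diene and the alkene into a twisted geometry. The oxazole ring should activate the alkene only modestly, and the quaternary centre forming at C3 should add to the barrier. The forecaster argued that the trans ring fusion would cost further energy. For the reaction energy, the forecaster reasoned that trading pi bonds for sigma bonds should release a great deal of energy. Against that, it expected a cost from the trans-fused skeleton and the quaternary carbon, and it expected a further cost from the lost conjugation between the oxazole ring and the alkene.

Energies are given in electronic energy at ωB97M-V/def2-TZVP//B3LYP-D3(BJ)/def2-SVP in the gas phase, unless something else is named, and a barrier is counted from the reactant at its lowest located minimum. The calculation arrives at a barrier in electronic energy above the reactant at its lowest located minimum at ωB97M-V/def2-TZVP//B3LYP-D3(BJ)/def2-SVP in the gas phase that comes to 26.3 kcal/mol. The blind forecast of 28.0 kcal/mol for the barrier in electronic energy above the reactant at its lowest located minimum at ωB97M-V/def2-TZVP//B3LYP-D3(BJ)/def2-SVP in the gas phase lies 1.7 kcal/mol over the calculated value and counts as a hit.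

The same saddle point can now be taken through the other kinds of energy. Next comes a barrier in electronic energy with zero-point energy above the reactant at its lowest located minimum at ωB97M-V/def2-TZVP//B3LYP-D3(BJ)/def2-SVP in the gas phase that comes to 27.0 kcal/mol. Then stands a barrier in enthalpy above the reactant at its lowest located minimum at ωB97M-V/def2-TZVP//B3LYP-D3(BJ)/def2-SVP in the gas phase that comes to 25.7 kcal/mol. The harmonic treatment brings a barrier in free energy (harmonic, 1 atm) above the reactant at its lowest located minimum at ωB97M-V/def2-TZVP//B3LYP-D3(BJ)/def2-SVP in the gas phase that comes to 30.1 kcal/mol. Going from electronic energy to free energy (harmonic, 1 atm) at B3LYP-D3(BJ)/def2-SVP in the gas phase raises the barrier, counted from the reactant at its lowest located minimum, by 3.9 kcal/mol. Grimme's handling of the low modes brings a barrier in free energy (low modes after Grimme, 1 atm) above the reactant at its lowest located minimum at ωB97M-V/def2-TZVP//B3LYP-D3(BJ)/def2-SVP in the gas phase that comes to 29.0 kcal/mol.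

A standard state is the reference pressure or concentration at which a dissolved species is assigned its free energy. The harmonic figure on the molar footing is a barrier in free energy (harmonic, 1 M) above the reactant at its lowest located minimum at ωB97M-V/def2-TZVP//B3LYP-D3(BJ)/def2-SVP in the gas phase that comes to 30.1 kcal/mol. Its partner with Grimme's low modes is a barrier in free energy (low modes after Grimme, 1 M) above the reactant at its lowest located minimum at ωB97M-V/def2-TZVP//B3LYP-D3(BJ)/def2-SVP in the gas phase that comes to 29.0 kcal/mol.

The step leads to the fused bicycle. The path has a -34.3 kcal/mol reaction energy in electronic energy between the minima at the two ends of the path at ωB97M-V/def2-TZVP//B3LYP-D3(BJ)/def2-SVP in the gas phase. It also shows a -29.2 kcal/mol reaction energy in electronic energy between the minima at the two ends of the path at B3LYP-D3(BJ)/def2-SVP in the gas phase. The step closes with a -31.6 kcal/mol reaction energy in electronic energy between the separate, relaxed molecules of the two sides at ωB97M-V/def2-TZVP//B3LYP-D3(BJ)/def2-SVP in the gas phase. The blind forecast of -35.0 kcal/mol for the reaction energy in electronic energy between the separate, relaxed molecules of the two sides at ωB97M-V/def2-TZVP//B3LYP-D3(BJ)/def2-SVP in the gas phase lies 3.4 kcal/mol under the calculated value.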